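For the step `FC(F)S[C:4]([O:8][CH2:2][CH:1]=[CH2:9])=[S:5]>>FC(F)S[C:4](=[O:8])[S:5][CH2:9][CH:1]=[CH2:2]`, which bonds are made and broken, what sits at the reacting atoms, and what does the calculation give for it? S5-C9 has to be made and O8-C2 has to be broken. As drawn, from left to right, this step is a [3,3] rearrangement of an O-allylic thiono compound to the S-allylic thiolo compound, drawn as one step. On the left stands `[CH2:9]=[CH:1][CH2:2][O:8][C:4](=[S:5])SC(F)F`. Its central carbon C4 has three partners: S5 by a double bond, O8 by a single bond, and a second sulfur atom that bears the difluoromethyl group. O8 holds the allyl chain through C2, a methylene carbon with two hydrogens. C2 is joined to C1, a carbon with one hydrogen, and C1 is joined by a double bond to C9, a terminal methylene carbon with two hydrogens. Read along the molecule, S5, C4, O8, C2, C1 and C9 form an open chain of six atoms, and the new bond joins its two ends. On the right stands `[CH2:2]=[CH:1][CH2:9][S:5][C:4](=[O:8])SC(F)F`, with the allyl chain on S5 through C9. C4-O8 rises to a double bond and S5-C4 drops to a single bond. In the chain, C2-C1 rises to a double bond and C1-C9 drops to a single bond, and C2 is now the terminal methylene carbon. Both levels are run on one set of geometries, from B3LYP-D3(BJ)/def2-SVP; by reaction energy is meant the difference between the reactant and the product, each at its lowest located minimum; electronic energies in the gas phase are used throughout. The reaction energy of this step is -13.7 kcal/mol at B3LYP-D3(BJ)/def2-SVP, -14.8 kcal/mol at ωB97M-V/def2-TZVP: a shift of -1.1 kcal/mol. Among the 344 steps counted for this class, the shift has a median of -1.3 kcal/mol, eight of ten from -1.9 kcal/mol to -0.8 kcal/mol; this step, one of those counted, lies inside that span. For a further step in this class, the reaction energy at ωB97M-V/def2-TZVP is estimated as the one at B3LYP-D3(BJ)/def2-SVP less 1.3 kcal/mol, usually to within 0.6 kcal/mol (how far that span reaches from its median); the margin tells how well the one level can stand in for the other in this class, not how accurate either is. Worked on this step, -13.7 kcal/mol less 1.3 kcal/mol makes -15.0 kcal/mol; at ωB97M-V/def2-TZVP the calculation gives -14.8 kcal/mol; the two values lie 0.2 kcal/mol apart, inside the margin.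

How often such an estimate holds was counted on some computed cases of the class; for further cases it may hold less often.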